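Student: How high is the barrier for `FC(F)(F)Oc1ccccc1[C:6]1=[CH:3][C:9](=[O:2])[C:10](=[O:5])[O:4]1>>FC(F)(F)Oc1ccccc1[C:6]([CH:3]=[C:9]=[O:2])=[O:4].[C-:10]#[O+:5]`, and how much does that number depend on the level of theory?

Tutor: Start with the bonds that change. O4-C10 breaks and C10-C9 breaks, and these two cuts free C10 from the five-membered ring of `[O:2]=[C:9]1[CH:3]=[C:6](c2ccccc2OC(F)(F)F)[O:4][C:10]1=[O:5]`. C10 leaves with O5 as `[C-]#[O+]`, and C10-O5 rises to a triple bond. What stays behind is `[O:2]=[C:9]=[CH:3][C:6](=[O:4])c1ccccc1OC(F)(F)F`: O4-C6 rises to a double bond, C3-C6 drops to a single bond, and C9-C3 rises to a double bond. C9 stays bonded to O2 and C3, and the benzene ring with its trifluoromethoxy group stands on C6 on both sides. As drawn, from left to right, this step is a loss of carbon monoxide from a furan-2,3-dione to an alpha-oxoketene.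

The saddle point between these two sides and the minima on either side of it were optimised at B3LYP-D3(BJ)/def2-SVP, and each other level here is a single point on those geometries. Two questions are now open. How high does the saddle point stand at each level? And how far does each single point lie from the level of the geometry?

What follows is electronic energy at B3LYP-D3(BJ)/def2-SVP in the gas phase wherever nothing else is named, with each barrier counted from the reactant at its lowest located minimum. The calculation finds a 28.8 kcal/mol barrier in electronic energy above the reactant at its lowest located minimum at B3LYP-D3(BJ)/def2-SVP in the gas phase for this step. The second level yields a 35.1 kcal/mol barrier in electronic energy above the reactant at its lowest located minimum at PBE0-D3(BJ)/def2-SVP//B3LYP-D3(BJ)/def2-SVP in the gas phase. The third level, a single point as well, yields a 27.9 kcal/mol barrier in electronic energy above the reactant at its lowest located minimum at ωB97M-V/def2-TZVP//B3LYP-D3(BJ)/def2-SVP in the gas phase.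

The end of the path has its own numbers. This step comes with a reaction energy in electronic energy between the separate, relaxed molecules of the two sides at B3LYP-D3(BJ)/def2-SVP in the gas phase that comes to 21.8 kcal/mol. The second level assigns it a reaction energy in electronic energy between the separate, relaxed molecules of the two sides at PBE0-D3(BJ)/def2-SVP//B3LYP-D3(BJ)/def2-SVP in the gas phase that comes to 29.7 kcal/mol. The third level assigns it a reaction energy in electronic energy between the separate, relaxed molecules of the two sides at ωB97M-V/def2-TZVP//B3LYP-D3(BJ)/def2-SVP in the gas phase that comes to 13.2 kcal/mol.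

Now back to the saddle point, with the levels in the same order, each measured from the level of the geometry. Going from B3LYP-D3(BJ)/def2-SVP to PBE0-D3(BJ)/def2-SVP//B3LYP-D3(BJ)/def2-SVP, in electronic energy in the gas phase, raises the barrier, counted from the reactant at its lowest located minimum, by 6.3 kcal/mol. For the third level, going from B3LYP-D3(BJ)/def2-SVP to ωB97M-V/def2-TZVP//B3LYP-D3(BJ)/def2-SVP, in electronic energy in the gas phase, moves the barrier, counted from the reactant at its lowest located minimum, by 0.9 kcal/mol, which counts as about the same.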